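Let us start at the board with what sits on the reacting atoms. In `C[c:10]1[n:4][n:6][cH:7][n:5][n:9]1` we see a methyl group on the ring carbon C10, and across the ring C7 carries a hydrogen. In `[CH2:8]=[C:2](C)CC` C2 bears a methyl and an ethyl group, and C8 is a bare methylene end. We draw the arrows: C10-C2 and C7-C8 form, and C2-C8 drops to a single bond. In the product, N4-N6 and N5-N9 are drawn as double bonds in a bicyclic frame.

From the four ring nitrogens one would expect an electron-poor ring that reacts well with an ordinary alkene. The forecaster reasoned that the ring must give up its stabilisation and its flat shape, and it expected the match between the partners to compensate. It expected a further cost from the methyl group on C10 meeting the substituted C2. The forecaster judged that the new bonds should outweigh the cost of the bicyclic frame, and it expected the substituted C2 and C10 to temper that gain.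

Now we need a convention for our numbers: energies are given in electronic energy at ωB97M-V/def2-TZVP//B3LYP-D3(BJ)/def2-SVP in the gas phase, unless something else is named, and a barrier is counted from the separated molecules. For the climb to the saddle point, we write down a barrier in electronic energy above the separated molecules at ωB97M-V/def2-TZVP//B3LYP-D3(BJ)/def2-SVP in the gas phase that comes to 15.2 kcal/mol. The blind forecast of 20.0 kcal/mol for the barrier in electronic energy above the separated molecules at ωB97M-V/def2-TZVP//B3LYP-D3(BJ)/def2-SVP in the gas phase lies 4.8 kcal/mol over the calculated value.

Let us walk through the kinds of energy at this one saddle point. Adding zero-point energy takes us to a barrier in electronic energy with zero-point energy above the separated molecules at ωB97M-V/def2-TZVP//B3LYP-D3(BJ)/def2-SVP in the gas phase that comes to 17.1 kcal/mol. Enthalpy gives us a barrier in enthalpy above the separated molecules at ωB97M-V/def2-TZVP//B3LYP-D3(BJ)/def2-SVP in the gas phase that comes to 16.2 kcal/mol. The free energy of activation is the difference in Gibbs free energy between the saddle point and the reactants. Our first entry of that kind is a barrier in free energy (harmonic, 1 atm) above the separated molecules at ωB97M-V/def2-TZVP//B3LYP-D3(BJ)/def2-SVP in the gas phase that comes to 31.8 kcal/mol. Treating the low modes differently, we have a barrier in free energy (low modes after Grimme, 1 atm) above the separated molecules at ωB97M-V/def2-TZVP//B3LYP-D3(BJ)/def2-SVP in the gas phase that comes to 31.5 kcal/mol. Changing the standard state, we arrive at a barrier in free energy (harmonic, 1 M) above the separated molecules at ωB97M-V/def2-TZVP//B3LYP-D3(BJ)/def2-SVP in the gas phase that comes to 29.9 kcal/mol. With both changes in place, the board shows a barrier in free energy (low modes after Grimme, 1 M) above the separated molecules at ωB97M-V/def2-TZVP//B3LYP-D3(BJ)/def2-SVP in the gas phase that comes to 29.6 kcal/mol.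

Next we move the zero to the minimum at the reactant end of the path, where the two molecules sit as a complex. From there we find a barrier in electronic energy above the complex of the two partners at ωB97M-V/def2-TZVP//B3LYP-D3(BJ)/def2-SVP in the gas phase that comes to 19.8 kcal/mol. The free-energy count from the same minimum gives a barrier in free energy (harmonic, 1 M) above the complex of the two partners at ωB97M-V/def2-TZVP//B3LYP-D3(BJ)/def2-SVP in the gas phase that comes to 25.0 kcal/mol. Now we ask how far apart the two zeros lie. Counted from the complex of the two partners the barrier in electronic energy at B3LYP-D3(BJ)/def2-SVP in the gas phase is 6.4 kcal/mol higher than counted from the separated molecules. Keep basis-set superposition in mind: with a double-zeta basis, partners that sit close use each other's basis functions, so the complex and the saddle point both come out a few kcal/mol too low relative to the separated molecules.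

That leaves the overall step. Between the two sides we have a reaction energy in electronic energy between the separate, relaxed molecules of the two sides at ωB97M-V/def2-TZVP//B3LYP-D3(BJ)/def2-SVP in the gas phase that comes to -23.0 kcal/mol. The blind forecast of -15.0 kcal/mol for the reaction energy in electronic energy between the separate, relaxed molecules of the two sides at ωB97M-V/def2-TZVP//B3LYP-D3(BJ)/def2-SVP in the gas phase lies 8.0 kcal/mol over the calculated value.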